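`C/[N:4]=[C:8](\C)[O:1][c:9]1ccccc1C(=O)C(F)(F)F`

One bond has to be made, C9-N4, and one has to be broken, C9-O1, and you can read both off the reaction as drawn: `C/[N:4]=[C:8](\C)[O:1][c:9]1ccccc1C(=O)C(F)(F)F>>C[N:4]([C:8](C)=[O:1])[c:9]1ccccc1C(=O)C(F)(F)F`. As drawn, from left to right, this step is a Chapman rearrangement.

What is the reactant? It is an aryl imidate. The carbon C8 carries a methyl group, a double bond to N4 and a single bond to O1. N4 carries a methyl group of its own, and O1 is the bridge between C8 and the ring carbon C9. Walk along the chain and you pass C9, O1, C8 and N4, so the two atoms that have to join are the two ends of that chain.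

What sits on the ring? The benzene ring has six carbons, and two neighbouring carbons carry substituents. C9 is one of these two. Its neighbour in the ring bears a ketone, and the carbonyl carbon of that ketone carries a trifluoromethyl group. The other four ring carbons bear hydrogen.

And what has to happen at O1 and C8? O1 ends up bonded to C8 alone, and O1-C8 rises to a double bond. C8-N4 drops to a single bond.

What is new in the product? It is an amide, an isomer of the reactant with no atom gained or lost. N4 now bears three single bonds, to its methyl group, to C8 and to C9, and C8 is the carbonyl carbon of an acetyl group with O1 as its oxygen.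

On geometries from B3LYP-D3(BJ)/def2-SVP throughout: electronic energies in the gas phase, with barriers from the reactant at its lowest located minimum. The barrier of this step: 30.2 kcal/mol at B3LYP-D3(BJ)/def2-SVP; 30.9 kcal/mol at B3LYP-D3(BJ)/def2-TZVP; the move, +0.7 kcal/mol. Its class, 102 steps computed alike, has a median of -0.5 kcal/mol for that change, with eight of ten from -1.8 kcal/mol to +0.1 kcal/mol: this step lies over the upper end of that span. Between B3LYP-D3(BJ)/def2-SVP and B3LYP-D3(BJ)/def2-TZVP the class's median move is small, -0.5 kcal/mol: on a next step of this class computed alike it is the allowance that counts: 1.3 kcal/mol around the barrier at B3LYP-D3(BJ)/def2-SVP with the median added, as in eight of ten or more of these steps. For this step the sum is 29.7 kcal/mol and the barrier at B3LYP-D3(BJ)/def2-TZVP 30.9 kcal/mol: 1.2 kcal/mol apart, within the allowance.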